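`CO[C:2]1=[CH:4][CH:8]=[CH:5]C1.C[CH:7]=[O:3]>>CO[C@@:2]12C[C@@H:5]([CH:8]=[CH:4]1)[C@H:7](C)[O:3]2`

`C[C:2]1=[CH:4][CH:8]=[CH:5]C1.C[CH:7]=[O:3]>>C[C@@:2]12C[C@@H:5]([CH:8]=[CH:4]1)[C@H:7](C)[O:3]2`

Each of the two reactions drawn here, read from left to right, is a hetero-Diels-Alder reaction of a diene with a heterodienophile.

The single change between the two structures is the group on C2: the methoxy member carries a methoxy group there, the methyl member a methyl group. In each member the diene is a cyclopentadiene ring. Its double bonds are C4-C2 and C5-C8, and one methylene carbon closes the ring between C2 and C5. The heterodienophile is acetaldehyde in both members, with C7-O3 as its double bond and a methyl group on C7. Two bonds form, the same in both members: C5-C7 and C2-O3. No bond breaks outright. C4-C2, C5-C8 and C7-O3 each drop to a single bond, and C8-C4 rises to a double bond. The changed group sits directly on C2, a reacting atom that gains a bond, the one to O3. Each product is a bridged bicycle: a six-membered ring of C2, C4, C8, C5, C7 and O3, spanned by the methylene carbon of the diene. In the product, C2 holds O3, C4, that methylene carbon and the member's own group, and C7 holds O3, C5 and the methyl group of acetaldehyde.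

For either member a barrier is the height above the separated molecules; both media use one set of geometries, optimised in the gas phase; a gap is called only where it is larger than 1.0 kcal/mol; all barriers here are electronic energies from one level, B3LYP-D3(BJ)/def2-SVP. The members are compared by their exo transition states, and the endo ones are left out. The methoxy member's barrier stands at 13.4 kcal/mol and the methyl member's at 16.2 kcal/mol in the gas phase; the gap is 2.8 kcal/mol, and the lower barrier is the methoxy member's. In a conductor-like polarizable continuum model of toluene the barrier is 13.6 kcal/mol for the methoxy member and 16.8 kcal/mol for the methyl member; the gap is 3.2 kcal/mol, and the lower barrier is the methoxy member's. The change from the gas phase to the conductor-like model of toluene moves the methoxy member's barrier by +0.2 kcal/mol and the methyl member's by +0.6 kcal/mol; the methyl member's barrier less the methoxy member's makes a gap of +2.8 kcal/mol before the change and of +3.2 kcal/mol after, a move of 0.4 kcal/mol. For the 507 pairs counted in this class, which 515 reactions make up, a single barrier moves by a median of 0.5 kcal/mol, the gap of a pair by a median of 0.3 kcal/mol, signs left aside; eight of ten gaps stay within 0.7 kcal/mol; of the 355 pairs whose gap is called in the gas phase, the order in the conductor-like model of toluene is the same in 337, the reverse in none and too close to call in 18; the count takes in this pair too. As for a further pair of this class, the estimate of the gap in the conductor-like model of toluene is the gap in the gas phase, to within 0.7 kcal/mol in eight cases of ten; a single barrier moves further, though by less than twice as much: 0.5 kcal/mol in the median against 0.3 kcal/mol; the 0.7 kcal/mol comes from the spread of the gaps' moves and says nothing of the error of the continuum model. Worked on this pair: a move of 0.4 kcal/mol, within the allowance of 0.7 kcal/mol; the pair's order holds: the methoxy member has the lower barrier in the gas phase and in the conductor-like model of toluene.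

How often such an estimate holds was counted on some computed cases of the class; for further cases it may hold less often.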